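Draw the two molecules and look at the ends that have to join. In `[CH:1]#[N+:3][S-:6]` the carbon C1 carries one hydrogen and is joined to N3, and N3 carries S6 at the far end, with a plus drawn on nitrogen and a minus on sulfur. In `[CH:9]#[C:4]OC` the methoxy group sits on C4 through its oxygen, and C9 carries only a hydrogen. C1-C4 and S6-C9 are the new bonds. The product `COc1cnsc1` is a five-membered ring.

The forecaster reasoned that the methoxy group makes the alkyne electron rich. It expected a small orbital gap to the nitrile sulfide, and that should help the barrier. The forecaster judged the nitrile sulfide a reactive and poorly stabilised dipole. Pairing C1 with C4 and S6 with C9 would not be the pairing the methoxy group favours most, and that should cost the barrier something. The forecaster argued that two pi bonds of high-energy partners would be traded for two sigma bonds and a stable ring. The nitrile sulfide was thought to store energy in its weak carbon-nitrogen-sulfur linkage. The reaction should give off a great deal of energy.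

One convention comes before any figure: energies are given in electronic energy at ωB97M-V/def2-TZVP//B3LYP-D3(BJ)/def2-SVP in the gas phase, unless something else is named, and a barrier is counted from the separated molecules. The calculation arrives at a barrier of 10.8 kcal/mol in electronic energy above the separated molecules at ωB97M-V/def2-TZVP//B3LYP-D3(BJ)/def2-SVP in the gas phase. The blind forecast of 12.0 kcal/mol for the barrier in electronic energy above the separated molecules at ωB97M-V/def2-TZVP//B3LYP-D3(BJ)/def2-SVP in the gas phase was 1.2 kcal/mol too high, which counts as a hit. For the whole change from partners to ring, the computed figure is a reaction energy in electronic energy between the separate, relaxed molecules of the two sides at ωB97M-V/def2-TZVP//B3LYP-D3(BJ)/def2-SVP in the gas phase that comes to -95.9 kcal/mol. The blind forecast of -66.0 kcal/mol for the reaction energy in electronic energy between the separate, relaxed molecules of the two sides at ωB97M-V/def2-TZVP//B3LYP-D3(BJ)/def2-SVP in the gas phase was 29.9 kcal/mol too high.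

The same saddle point can be quoted in other kinds of energy. Adding the vibrational ground level gives a barrier of 11.6 kcal/mol in electronic energy with zero-point energy above the separated molecules at ωB97M-V/def2-TZVP//B3LYP-D3(BJ)/def2-SVP in the gas phase. The enthalpy of activation is the heat that must go in at constant pressure to bring the molecules to the saddle point. Here that is a barrier of 10.9 kcal/mol in enthalpy above the separated molecules at ωB97M-V/def2-TZVP//B3LYP-D3(BJ)/def2-SVP in the gas phase. The next kind of energy brings a barrier of 21.6 kcal/mol in free energy (harmonic, 1 atm) above the separated molecules at ωB97M-V/def2-TZVP//B3LYP-D3(BJ)/def2-SVP in the gas phase. A different treatment of the low modes gives a barrier of 22.0 kcal/mol in free energy (low modes after Grimme, 1 atm) above the separated molecules at ωB97M-V/def2-TZVP//B3LYP-D3(BJ)/def2-SVP in the gas phase. Moving the standard state gives a barrier of 19.7 kcal/mol in free energy (harmonic, 1 M) above the separated molecules at ωB97M-V/def2-TZVP//B3LYP-D3(BJ)/def2-SVP in the gas phase. With both changes in place, the figure is a barrier of 20.1 kcal/mol in free energy (low modes after Grimme, 1 M) above the separated molecules at ωB97M-V/def2-TZVP//B3LYP-D3(BJ)/def2-SVP in the gas phase.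

Then there is the question of where the count starts. The other start gives a barrier of 14.8 kcal/mol in electronic energy above the complex of the two partners at ωB97M-V/def2-TZVP//B3LYP-D3(BJ)/def2-SVP in the gas phase. For the same start, the free-energy figure is a barrier of 17.7 kcal/mol in free energy (harmonic, 1 M) above the complex of the two partners at ωB97M-V/def2-TZVP//B3LYP-D3(BJ)/def2-SVP in the gas phase.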